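Here is the drawing, and I read it the way I read any scheme on the bench notebook page: `CC/[CH:3]=[N+:5](/C)[CH2-:8].C/[CH:9]=[CH:6]\OC(F)(F)F>>CC[C@@H:3]1[N:5](C)[CH2:8][C@@H:6](OC(F)(F)F)[C@H:9]1C`

In the left partner, C3 carries an ethyl group and one hydrogen and is double-bonded to N5. N5 holds a methyl group and the formal plus charge. C8 is a bare methylene end with the formal minus charge, attached to N5 by a single bond. In the right partner, the double bond runs between C9 and C6. C9 carries a methyl group and one hydrogen; C6 carries one hydrogen and a trifluoromethoxy group, joined through its oxygen.

The step drawn here, read from left to right, is a 1,3-dipolar cycloaddition of an azomethine ylide to an alkene.

Two bonds must form: the new bond C3-C9 and the new bond C8-C6. C3-N5 drops to a single bond, and C9-C6 drops to a single bond. A ring of five atoms closes, made of C3, N5, C8, C6 and C9, with the ethyl group on C3, a methyl group on C9, the trifluoromethoxy group on C6 and a methyl group on N5. The product as drawn has no formal charges, and the drawing marks a configuration at C3, C9 and C6. The transition state in this calculation is endo, and its reacting atoms form a ring of five.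

Two conventions are needed to follow the path. Energies are given in electronic energy at B3LYP-D3(BJ)/def2-SVP in the gas phase and a barrier is counted from the complex of the two partners, unless something else is named. Bond orders are Wiberg bond orders in the IAO basis and charges are IAO charges.

Do C3-C9 and C8-C6 change one after the other, or side by side? Along the path C3-C9 and C8-C6 change together. The path has a single stage.

At the transition state, which of the two has come further? C3-C9 and C8-C6 are about equally far along at the transition state.

Where on the path does that transition state lie? The transition state lies at 37% of the stretch of the path in which the bonds change. The atoms to look at there are C3, C9, C8 and C6: once 37% of the stretch of the path in which the bonds change lies behind, the electronic energy at B3LYP-D3(BJ)/def2-SVP in the gas phase has come to 6.0 kcal/mol above the complex of the two partners; C3-C9 measures 2.44 Å (bond order 0.26), C8-C6 measures 2.45 Å (0.26). The climb comes out as a barrier of 6.0 kcal/mol at B3LYP-D3(BJ)/def2-SVP in the gas phase, in electronic energy, above the complex of the two partners. Beside it stands a barrier of 7.3 kcal/mol at ωB97M-V/def2-TZVP//B3LYP-D3(BJ)/def2-SVP in the gas phase, in electronic energy, above the complex of the two partners.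

How far have the bond changes come at that point? Judged by how far the bond changes have come at the transition state, 25% on average (under 40% early, over 60% late), the transition state is early; the per cent of the stretch says where it lies on the way, which is another measure.

The same four atoms are the ones to look at again: once 74% of the stretch of the path in which the bonds change lies behind, the electronic energy at B3LYP-D3(BJ)/def2-SVP in the gas phase has come to 15.3 kcal/mol below the complex of the two partners; C3-C9 measures 2.00 Å (bond order 0.75), C8-C6 measures 1.96 Å (0.76). At 74% of that stretch the path is not yet at its end: the energy there lies 44.8 kcal/mol above the minimum at the product end of the path. The step as a whole comes to a reaction energy of -60.1 kcal/mol at B3LYP-D3(BJ)/def2-SVP in the gas phase, in electronic energy, between the minima at the two ends of the path.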